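In `COC(=O)CC[S:8]C` the sulfur S8 carries a methyl group and a two-carbon chain that ends in a methyl ester group. In `COC(=O)[CH2:7][Cl:2]` the carbon C7 carries the chlorine Cl2 and stands next to the carbonyl carbon of a second methyl ester group. The two meet in `COC(=O)CC[S:8]C.COC(=O)[CH2:7][Cl:2]>>COC(=O)CC[S@@+:8](C)[CH2:7]C(=O)OC.[Cl-:2]`.

As drawn, from left to right, this step is a bimolecular alkylation of a sulfide by an alkyl halide to a sulfonium salt.

S8-C7 forms and C7-Cl2 breaks, which leaves a formal positive charge on S8 in `COC(=O)CC[S@@+](C)CC(=O)OC` and a chloride ion, `[Cl-]`. How high does the saddle point between these two ends lie? Which of its several numbers is meant when one speaks of the barrier? How far apart do those numbers stand from one kind of energy to the next, and from one level to the next?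

Throughout what follows, energies are given in electronic energy at ωB97M-V/def2-TZVP//B3LYP-D3(BJ)/ma-def2-SVP (with p functions on hydrogen) in a conductor-like polarizable continuum model of acetonitrile, unless something else is named, and a barrier is counted from the separated molecules; the geometries were optimised in that medium too. For this step the calculation finds a 19.0 kcal/mol barrier in electronic energy above the separated molecules at ωB97M-V/def2-TZVP//B3LYP-D3(BJ)/ma-def2-SVP (with p functions on hydrogen) in a conductor-like polarizable continuum model of acetonitrile. Next in the sequence comes a 19.4 kcal/mol barrier in electronic energy with zero-point energy above the separated molecules at ωB97M-V/def2-TZVP//B3LYP-D3(BJ)/ma-def2-SVP (with p functions on hydrogen) in a conductor-like polarizable continuum model of acetonitrile. Then the step shows a 19.5 kcal/mol barrier in enthalpy above the separated molecules at ωB97M-V/def2-TZVP//B3LYP-D3(BJ)/ma-def2-SVP (with p functions on hydrogen) in a conductor-like polarizable continuum model of acetonitrile. The next kind brings the step to a 31.4 kcal/mol barrier in free energy (harmonic, 1 atm) above the separated molecules at ωB97M-V/def2-TZVP//B3LYP-D3(BJ)/ma-def2-SVP (with p functions on hydrogen) in a conductor-like polarizable continuum model of acetonitrile. A second treatment of the same kind gives a 32.7 kcal/mol barrier in free energy (low modes after Grimme, 1 atm) above the separated molecules at ωB97M-V/def2-TZVP//B3LYP-D3(BJ)/ma-def2-SVP (with p functions on hydrogen) in a conductor-like polarizable continuum model of acetonitrile.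

A further choice remains in any free energy. The standard state of a dissolved species is the reference pressure or concentration at which its free energy is quoted. The two treatments above, taken at the other standard state, come to a 29.5 kcal/mol barrier in free energy (harmonic, 1 M) above the separated molecules at ωB97M-V/def2-TZVP//B3LYP-D3(BJ)/ma-def2-SVP (with p functions on hydrogen) in a conductor-like polarizable continuum model of acetonitrile and a 30.8 kcal/mol barrier in free energy (low modes after Grimme, 1 M) above the separated molecules at ωB97M-V/def2-TZVP//B3LYP-D3(BJ)/ma-def2-SVP (with p functions on hydrogen) in a conductor-like polarizable continuum model of acetonitrile.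

The level of theory is the last setting to vary here, with the structures left as they are. What do the same geometries give at other levels? On the geometries optimised at B3LYP-D3(BJ)/ma-def2-SVP (with p functions on hydrogen), the saddle point's and those of the minima on both sides, the barrier in electronic energy above the separated molecules in a conductor-like polarizable continuum model of acetonitrile comes to 9.5 kcal/mol at B3LYP-D3(BJ)/ma-def2-SVP (with p functions on hydrogen), 19.5 kcal/mol at M06-2X/def2-TZVP, 20.1 kcal/mol at ωB97X-D/def2-TZVP and 19.0 kcal/mol at ωB97M-V/def2-TZVP.

That leaves where the step leads, from the two molecules to the sulfonium salt and its chloride. The step has a reaction energy of -5.9 kcal/mol in electronic energy between the minima at the two ends of the path at ωB97M-V/def2-TZVP//B3LYP-D3(BJ)/ma-def2-SVP (with p functions on hydrogen) in a conductor-like polarizable continuum model of acetonitrile. It also has a reaction energy of -10.2 kcal/mol in electronic energy between the minima at the two ends of the path at B3LYP-D3(BJ)/ma-def2-SVP (with p functions on hydrogen) in a conductor-like polarizable continuum model of acetonitrile.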